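`C[N:6]1[C:7](=[O:9])[C:2](=O)[C:8](Cl)=[C:3]1c1c(F)c(F)c(F)c(F)c1F>>C/[N:6]=[C:3](\c1c(F)c(F)c(F)c(F)c1F)[C:8](Cl)=[C:2]=O.[C-:7]#[O+:9]`

`C[N:6]1[C:7](=[O:9])[C:2](=O)[C:8](Cl)=[C:3]1c1ccc(Br)cc1>>C/[N:6]=[C:3](\c1ccc(Br)cc1)[C:8](Cl)=[C:2]=O.[C-:7]#[O+:9]`

Taken from left to right as drawn, each of the two reactions is a loss of carbon monoxide from a pyrrole-2,3-dione to an imidoylketene.

One change separates the two structures: the group on C3 is pentafluorophenyl in the pentafluorophenyl member and 4-bromophenyl in the 4-bromophenyl member. The left-hand side of each member is one molecule, a five-membered ring of N6, C7, C2, C8 and C3, with a carbonyl at C7 (oxygen O9), a second carbonyl at C2, and a double bond between C8 and C3. The right-hand side is two molecules. One is carbon monoxide, made of C7 and O9 alone. The other is the open-chain imidoylketene, with the atom sequence N6, C3, C8, C2 and the oxygen on C2.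

Two bonds break, N6-C7 and C7-C2, the two ring bonds that end on C7, so the ring is gone. No pair of atoms unbonded on the left-hand side is bonded on the right-hand side. The bonds that are new are multiple bonds between atoms already joined. N6-C3 rises to a double bond. C2-C8 rises to a double bond, which gives C2 two double bonds, one to C8 and one to its oxygen. C8-C3 drops to a single bond. C7-O9 is double on the left-hand side and triple on the right-hand side.

The varied group stands directly on C3 on both sides, so it is on an atom whose bonds change: a ring atom on the left-hand side, an end of the N6-C3 double bond on the right-hand side. Its five fluorines, or its bromine para to the carbon bonded to C3, are further off.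

The four numbers rest on the structures optimised at B3LYP-D3(BJ)/def2-SVP; what is compared throughout is the electronic reaction energy in the gas phase; lower means more negative or less positive, and a lower member is named only where the two differ by more than 1.0 kcal/mol; a reaction energy is, for both members, the difference between the separate, relaxed molecules of the two sides, left-hand side subtracted from right-hand side.

For the reaction energy at M06-2X/def2-TZVP the calculation returns 33.8 kcal/mol for the pentafluorophenyl member and 36.7 kcal/mol for the 4-bromophenyl member: a difference of 2.9 kcal/mol, and the pentafluorophenyl member lies lower.

At ωB97M-V/def2-TZVP, 33.5 kcal/mol is computed as the reaction energy of the pentafluorophenyl member, 36.0 kcal/mol as that of the 4-bromophenyl member; the two differ by 2.5 kcal/mol, with the pentafluorophenyl member the lower.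

Subtracting the pentafluorophenyl member's reaction energy from the 4-bromophenyl member's gives the energy of a formal exchange: the 4-bromophenyl member's reaction forwards, the pentafluorophenyl member's backwards.

As the level changes, the pentafluorophenyl member's reaction energy shifts by -0.3 kcal/mol, the 4-bromophenyl member's by -0.7 kcal/mol; that takes the difference from +2.9 kcal/mol to +2.5 kcal/mol: a change of 0.4 kcal/mol.

In this class, where 252 pairs of 158 reactions are counted, signs aside, the median is 0.3 kcal/mol for a reaction energy's shift and 0.3 kcal/mol for a difference's change, and 0.6 kcal/mol bounds the change in eight pairs out of ten; of 190 pairs with a lower member at M06-2X/def2-TZVP, that member is still the lower at ωB97M-V/def2-TZVP in 181, the other one in none, and the call is too close in 9; the pairs counted for the class include this pair.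

Looking ahead to the next pair of this class, the difference at M06-2X/def2-TZVP is kept as the estimate at ωB97M-V/def2-TZVP, with 0.6 kcal/mol either way covering eight cases out of ten; the lower member stays the lower in 181 of 190 pairs that can be ranked; single reaction energies are shifted no more than differences in this class: 0.3 kcal/mol against 0.3 kcal/mol in the median; the accuracy of either level is not what these counts test.

This pair: a change of 0.4 kcal/mol in the difference, within the 0.6 kcal/mol that covers eight pairs in ten; the ranking is the same both times: the pentafluorophenyl member lies lower at M06-2X/def2-TZVP and at ωB97M-V/def2-TZVP.

How often such an estimate holds was counted on some computed cases of the class; for further cases it may hold less often.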